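I start with what the forecaster could see. It saw the structures, the bonds that change, the level and the medium. It saw no number from the calculation. I put the same drawing in front of me: `c1c(CCC(=O)c2c(c[cH:7][cH:2][c:9]2OCC2CCCCC2)O)ccc(C(=O)O)c1.[CH3:8]>>C1C(CO[C:9]2C(=C(O)C=[CH:7][C@@H:2]2[CH3:8])C(CCc2ccc(C(=O)O)cc2)=O)CCCC1`

The step is an attack of a small carbon radical at a carbon of a six-membered aromatic ring.

I read the labels. In the substrate, C2 is an unsubstituted ring carbon, with C7 and C9 as its ring neighbours. C9 carries the cyclohexylmethoxy group. The methyl radical brings C8. In the product, C2 carries C8 and a hydrogen. C2-C8 forms. C2-C9 and C7-C2 each drop to a single bond.

Now the forecaster's reasoning. It reasoned that the methyl radical would attack C2 and give a cyclohexadienyl radical. The forecaster reasoned that the ring would pay a price for this addition. It reasoned that a new carbon-carbon sigma bond would repay that price. The forecaster expected the unpaired electron to spread over C9, C7 and the hydroxyl-bearing carbon. It thought both oxygen substituents would stabilize the adduct somewhat. It thought the acyl group would give little direct stabilization. The forecaster assumed that the small methyl radical would feel the ether group next to C2 only slightly. It expected a small change from the parent benzene case. It expected zero-point energy to add a small increase to the electronic barrier. The forecaster thought the main contribution to the free energy barrier would be the lost translational and rotational freedom of two species combining. The forecaster expected an early transition state. It reasoned that the forming C2-C8 bond should stay long there.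

Now the calculation. Values are gas-phase free energy (low modes treated after Grimme, at 298 K and 1 atm), counted from the separate molecules. The origin of both energies and geometries is OrbMol v2, which is a neural network potential.

I begin with the energy balance. This step carries a -0.3 kcal/mol reaction energy between the separated, relaxed molecules of both sides.

Now the height. The step has a barrier of 19.7 kcal/mol. The blind forecast of 17.5 kcal/mol for the barrier was 2.2 kcal/mol too low. The barrier comes from a single initial conformer.

I turn to the ring bonds. I read C2-C9 measuring 1.39 Å in the path's first minimum and C7-C2 measuring 1.39 Å at the start of the path. Beside them stand C2-C9 measuring 1.41 Å at the saddle point and C7-C2 measuring 1.42 Å in the transition structure. Then come C2-C9 measuring 1.50 Å in the path's last minimum, C7-C2 measuring 1.50 Å at the path's end and C2-C8 measuring 1.54 Å at the end of the path.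

One length remains. I note C2-C8 at 2.17 Å at the saddle. The forecast of 2.28 Å for C2-C8 was 0.11 Å too long. The potential imitates ωB97M-V/def2-TZVPD. One shift fitted to DFT on similar steps raised the energy of the separated reactants by four tenths of a kcal/mol.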